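`C[S@:1](=[O:6])[C:7](C)(C)[CH3:4]`

On the left a tert-butyl group sits on the sulfur S1 through its quaternary carbon C7, and S1 also carries a methyl group and the oxygen O6: `C[S@:1](=[O:6])[C:7](C)(C)[CH3:4]>>C[S:1][OH:6].C[C:7](C)=[CH2:4]`.

As drawn, from left to right, this step is a sulfoxide syn elimination.

The reactant is tert-butyl methyl sulfoxide, and S1 is drawn in it as a stereocentre. The right side holds two molecules, methanesulfenic acid and isobutene. C4 is one of the three methyl carbons on C7, and H4 is one of the hydrogens on C4. One bond is new on the right, H4-O6. Two are gone, H4-C4 and C7-S1. C4-C7 rises to a double bond, the alkene of isobutene. The link between sulfur and O6 is drawn double on the left and single on the right, where O6 carries the former H4 as a hydroxyl group. The stereocentre at S1 is gone on the right.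

A single level serves throughout, B3LYP-D3(BJ)/def2-SVP in the gas phase, for geometries and harmonic frequencies too; in this class one molecule becomes two; each reaction energy is the difference between the separate, relaxed molecules of the two sides: what the product side has, less what the reactant side has. The correction of this step is -2.6 kcal/mol: its reaction energy is 12.3 kcal/mol in electronic energy and 9.7 kcal/mol with zero-point energy. Every vibration keeps some energy even at absolute zero, its zero-point energy; where one molecule splits, some of its vibrations turn into translation and rotation of the two parts, which takes from the product side's zero-point energy. Class aside, over 8,144 computed steps in which one molecule becomes two, none larger than 24 non-hydrogen atoms, the middle one of the corrections is -3.8 kcal/mol; four in five stay between -5.0 kcal/mol and -2.4 kcal/mol; for any such step of a class not counted here: take 3.8 kcal/mol off its electronic reaction energy; margin 1.4 kcal/mol. Set apart as this class, 93 counted steps show a median correction of -2.9 kcal/mol, with -3.2 kcal/mol to -2.5 kcal/mol for four in five; the step told here stands inside that range. With the class known, take 2.9 kcal/mol off a further step's electronic reaction energy to get the one with zero-point energy, with a margin of 0.4 kcal/mol, as far as that range reaches from the median; such a margin covers the correction alone and says nothing of how accurate either reaction energy is. This step by the coarser rule: 8.5 kcal/mol, against 9.7 kcal/mol from the calculation, a gap of 1.2 kcal/mol, inside that rule's margin of 1.4 kcal/mol. The class's rule yields 12.3 kcal/mol less 2.9 kcal/mol, that is 9.4 kcal/mol, and leaves 0.3 kcal/mol to the computed 9.7 kcal/mol: inside the class's margin of 0.4 kcal/mol; of the two the class's rule lands nearer.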